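The step as drawn is `CC[C:9]#[N+:1][O-:8].CS[C:3](C)=[CH2:2]>>CC[C:9]1=[N:1][O:8][CH2:2][C@@:3]1(C)SC`. C9 carries an ethyl group and is triply bonded to N1, which has a formal positive charge. N1 is bonded to O8, which has a formal negative charge. In the other reactant, C3 carries a methyl group and a methylsulfanyl group, whose sulfur joins it to C3. C3 is doubly bonded to C2, a bare methylene end with two hydrogens.

The step drawn here, read from left to right, is a 1,3-dipolar cycloaddition of a nitrile oxide to an alkene.

Two bonds form: C9-C3 and O8-C2. C3-C2 drops to a single bond, and C9-N1 is drawn double in the product. The product holds a five-membered ring of C9, N1, O8, C2 and C3, with the ethyl group still on C9 and both the methyl and the methylsulfanyl group on C3, now a stereocentre. At the saddle point the reacting atoms form a ring of five atoms.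

The saddle point and the minima on both sides were optimised at B3LYP-D3(BJ)/def2-SVP; every other level named here is a single point on those geometries. How high is the barrier at each level? And how far does each value lie from that of the geometry's own level?

Unless something else is named, barriers are counted from the separated molecules and given in electronic energy, in the gas phase, at B3LYP-D3(BJ)/def2-SVP. For this step, the geometry's own level yields a barrier of 12.6 kcal/mol above the separated molecules, in electronic energy at B3LYP-D3(BJ)/def2-SVP in the gas phase. Changing the basis set alone, the calculation arrives at a barrier of 16.3 kcal/mol above the separated molecules, in electronic energy at B3LYP-D3(BJ)/def2-TZVP//B3LYP-D3(BJ)/def2-SVP in the gas phase. Keeping the original basis set and changing the functional, it reaches a barrier of 12.9 kcal/mol above the separated molecules, in electronic energy at PBE0-D3(BJ)/def2-SVP//B3LYP-D3(BJ)/def2-SVP in the gas phase.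

Two levels remain, and each differs from the geometry's own level in both functional and basis set. One of them comes to a barrier of 16.7 kcal/mol above the separated molecules, in electronic energy at M06-2X/6-31G(d)//B3LYP-D3(BJ)/def2-SVP in the gas phase. The other comes to a barrier of 20.8 kcal/mol above the separated molecules, in electronic energy at ωB97X-D/def2-TZVP//B3LYP-D3(BJ)/def2-SVP in the gas phase.

What energy lies between the two reactants and the ring product? The geometry's own level yields a reaction energy that comes to -41.9 kcal/mol between the separate, relaxed molecules of the two sides, in electronic energy at B3LYP-D3(BJ)/def2-SVP in the gas phase. With the basis set changed, the calculation has a reaction energy that comes to -35.9 kcal/mol between the separate, relaxed molecules of the two sides, in electronic energy at B3LYP-D3(BJ)/def2-TZVP//B3LYP-D3(BJ)/def2-SVP in the gas phase. With the functional changed, the value is a reaction energy that comes to -48.1 kcal/mol between the separate, relaxed molecules of the two sides, in electronic energy at PBE0-D3(BJ)/def2-SVP//B3LYP-D3(BJ)/def2-SVP in the gas phase. The last two levels bring a reaction energy that comes to -51.1 kcal/mol between the separate, relaxed molecules of the two sides, in electronic energy at M06-2X/6-31G(d)//B3LYP-D3(BJ)/def2-SVP in the gas phase, and then a reaction energy that comes to -41.7 kcal/mol between the separate, relaxed molecules of the two sides, in electronic energy at ωB97X-D/def2-TZVP//B3LYP-D3(BJ)/def2-SVP in the gas phase.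

Back to the barrier, and to the second question, with the levels taken in the same order. For the change of basis set, in electronic energy in the gas phase, the change from B3LYP-D3(BJ)/def2-SVP to B3LYP-D3(BJ)/def2-TZVP//B3LYP-D3(BJ)/def2-SVP raises the barrier, counted from the separated molecules, by 3.7 kcal/mol. For the change of functional, in electronic energy in the gas phase, the change from B3LYP-D3(BJ)/def2-SVP to PBE0-D3(BJ)/def2-SVP//B3LYP-D3(BJ)/def2-SVP moves the barrier, counted from the separated molecules, by 0.3 kcal/mol: the two values count as about the same. Of the two levels that differ in both, the calculation has this for the one taken up first: in electronic energy in the gas phase, the change from B3LYP-D3(BJ)/def2-SVP to M06-2X/6-31G(d)//B3LYP-D3(BJ)/def2-SVP raises the barrier, counted from the separated molecules, by 4.1 kcal/mol. And for the remaining level, in electronic energy in the gas phase, the change from B3LYP-D3(BJ)/def2-SVP to ωB97X-D/def2-TZVP//B3LYP-D3(BJ)/def2-SVP raises the barrier, counted from the separated molecules, by 8.2 kcal/mol.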